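`COCc1cc[c:8]([N+:4]#[C-:9])cc1`

At the reactant end of the path stands a six-membered carbon ring with two groups on opposite ring carbons: a methoxymethyl group on one and an isocyano group on the other, C8. The oxygen of the methoxymethyl group is bonded to a methylene carbon and to a methyl carbon, and the methylene carbon is attached to the ring. The reaction as drawn is `COCc1cc[c:8]([N+:4]#[C-:9])cc1>>COCc1cc[c:8]([C:9]#[N:4])cc1`. The step drawn here, read from left to right, is a rearrangement of an isocyanide to a nitrile.

The labels on the two sides can be read atom by atom. On the left, the ring carbon C8 is bonded to N4. N4 carries a formal positive charge and is triply bonded to C9, and C9 carries a formal negative charge and has no other partner. On the right, C8 is bonded to C9, C9 is triply bonded to N4, and neither atom carries a formal charge. The two-atom unit is thus attached through N4 on the left and through C9 on the right. Two bonds are at stake: C8-C9 forms and C8-N4 breaks. The ring and the methoxymethyl group hold no bond on that list.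

Four things are open. How high is the barrier between the two ends of the path? Where, along the stretch in which the bonds change, does the transition state lie? Do C8-C9 and C8-N4 change together or one after the other? And how do the two ends of the path compare in energy?

Two conventions come in here: energies are given in electronic energy at B3LYP-D3(BJ)/def2-SVP in the gas phase, unless something else is named, and a barrier is counted from the minimum at the reactant end of the path. Likewise, the bond orders are of Wiberg's kind, in the IAO basis.

The place to start is the pair of distances at C8, one to C9 and one to N4, each with its bond order. In the calculation, at 3% of the stretch of the path in which the bonds change the electronic energy at B3LYP-D3(BJ)/def2-SVP in the gas phase is 19.9 kcal/mol above the minimum at the reactant end of the path, with C8-C9 at 2.28 Å (bond order 0.05), C8-N4 at 1.43 Å (0.96).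

The next thing to look for is the top of the energy profile, the transition state. The transition state comes at 63% of the stretch of the path in which the bonds change, and judged by how far the bond changes have come, the transition state is late. For this transition state the calculation gives a barrier of 42.0 kcal/mol in electronic energy above the minimum at the reactant end of the path at B3LYP-D3(BJ)/def2-SVP in the gas phase. Beside it stands a barrier of 37.1 kcal/mol in electronic energy above the minimum at the reactant end of the path at ωB97M-V/def2-TZVP//B3LYP-D3(BJ)/def2-SVP in the gas phase.

Now the question of the two bonds. C8-C9 is half changed at 53% of the stretch of the path in which the bonds change, and C8-N4 is half changed at 57% of that stretch. Along the path the bonds change in one stage.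

Beyond the transition state, the same two distances at C8 remain the thing to watch, again with their bond orders. On the computed path, at 74% of the stretch of the path in which the bonds change the electronic energy at B3LYP-D3(BJ)/def2-SVP in the gas phase is 40.1 kcal/mol above the minimum at the reactant end of the path, with C8-C9 at 1.58 Å (bond order 0.81), C8-N4 at 1.93 Å (0.28).

At 74% of that stretch the path is not yet at its end: the energy there lies 59.5 kcal/mol above the minimum at the product end of the path. The calculation gives a -19.4 kcal/mol reaction energy in electronic energy between the minima at the two ends of the path at B3LYP-D3(BJ)/def2-SVP in the gas phase.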